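The reaction as drawn is `CC(=O)/[CH:8]=[N+:3](/C)[O-:9].O=C(C(F)(F)F)[CH:1]=[CH2:5]>>CC(=O)[C@H:8]1[N:3](C)[O:9][C@H:1](C(=O)C(F)(F)F)[CH2:5]1`. As drawn, from left to right, this step is a 1,3-dipolar cycloaddition of a nitrone to an alkene. Five labelled atoms react: C8, N3 and O9 from the nitrone, C1 and C5 from the alkene. Of the three reacting carbons, C8 and C1 each bear a carbonyl group, and C5 bears none. In the nitrone, `CC(=O)/[CH:8]=[N+:3](/C)[O-:9]`, C8 bears one hydrogen and an acetyl group and is joined to N3 by a double bond. N3 carries a methyl group and a formal positive charge, and its neighbour O9 carries a formal negative charge. The alkene, `O=C(C(F)(F)F)[CH:1]=[CH2:5]`, has a methylene end, C5, with two hydrogens. Its other alkene carbon, C1, bears one hydrogen and a trifluoroacetyl group, a ketone carbonyl that carries a trifluoromethyl group. Two bonds form, and each joins one molecule to the other. The new bond C8-C5 joins the carbon bearing the acetyl group to the methylene end of the alkene. The new bond O9-C1 joins the negatively charged oxygen to the carbon bearing the trifluoroacetyl group. C8-N3 drops to a single bond, and C5-C1 drops to a single bond. The product, `CC(=O)[C@H:8]1[N:3](C)[O:9][C@H:1](C(=O)C(F)(F)F)[CH2:5]1`, carries no formal charges and holds a new saturated ring of five atoms, in the sequence C8, N3, O9, C1, C5. In that ring C8 and C1 are drawn as stereocentres, each with one hydrogen and its carbonyl group, and C5 is a ring methylene between them. Both barriers are electronic energies in the gas phase, counted from the complex of the two partners, on geometries from B3LYP-D3(BJ)/def2-SVP. Counted from the separated molecules this step's barrier at B3LYP-D3(BJ)/def2-SVP is negative, -0.1 kcal/mol: the two first bind to a complex 12.0 kcal/mol below them, and the saddle point still lies below where they started; so the barriers here count from that complex. The depth of the complex is no sharp number here: in a double-zeta basis close partners borrow each other's basis functions, and that lowers both the complex and the transition state by a few kcal/mol against the separated molecules. From B3LYP-D3(BJ)/def2-SVP to ωB97M-V/def2-TZVP this step's barrier goes from 11.9 kcal/mol to 15.0 kcal/mol: by +3.1 kcal/mol. Over 386 steps of the class, computed alike, that change has a median of +2.8 kcal/mol; its middle eight tenths run from +1.4 kcal/mol to +4.1 kcal/mol: this step lies inside that span. In eight of ten or more of these steps the class's median, added to the barrier at B3LYP-D3(BJ)/def2-SVP, gave the barrier at ωB97M-V/def2-TZVP to within 1.4 kcal/mol: on a next step of the class computed alike allow for that much. For this step the sum is 14.7 kcal/mol and the barrier at ωB97M-V/def2-TZVP 15.0 kcal/mol: 0.3 kcal/mol apart, within the allowance; without the median added the miss is 3.1 kcal/mol; this step is itself among the 386 steps counted.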